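Let us start with what the board shows. The nitro member has the diene `[CH2:7]=[CH:3]/[CH:9]=[CH:6]/[N+](=O)[O-]`, the methyl member has the diene `[CH2:7]=[CH:3]/[CH:9]=[CH:6]/C`, and both meet the same partner, `O=C1[CH:8]=[CH:2]CO1`. That partner is a five-membered lactone. The reacting atoms are C6, C9, C3 and C7 along the diene, with C2 and C8 in the lactone. C8 stands next to the ring carbonyl, and C2 stands next to the ring methylene that carries the ring oxygen. Two bonds form, C7-C8 and C6-C2, and the reacting atoms make a ring of six atoms in the exo arrangement. C8-C2, C7-C3 and C9-C6 drop to single bonds and C3-C9 rises to a double bond. The one change is the group on C6, nitro in one member and methyl in the other. That group sits directly on an atom that gains a bond, at one end of the diene.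

What should such a group do? The forecaster expected the diene to hand electron density to the electron-poor lactone. It reasoned that the methyl group would raise the diene's filled orbital and would narrow its gap to the lactone's empty orbital. It argued that the nitro group would pull that filled orbital down and leave both partners electron-poor. The forecaster concluded that the methyl member would have the lower barrier and guessed a size for the gap between the two.

What follows is electronic energy at ωB97M-V/def2-TZVP on geometries from B3LYP-D3(BJ)/def2-SVP in the gas phase wherever nothing else is named, with each barrier counted from the separated molecules. On the order of the two members, the blind forecast that the methyl member would have the lower barrier does not hold: the barrier in electronic energy above the separated molecules at ωB97M-V/def2-TZVP//B3LYP-D3(BJ)/def2-SVP in the gas phase for the methyl member, 20.7 kcal/mol, is higher than that for the nitro member, 19.1 kcal/mol. The blind forecast of 3.0 kcal/mol for the gap by which the methyl member would lie below the other, both barriers taken in electronic energy above the separated molecules at ωB97M-V/def2-TZVP//B3LYP-D3(BJ)/def2-SVP in the gas phase, came out 4.6 kcal/mol too large. Taking the nitro group in place of the methyl group on C6, the barrier in electronic energy above the separated molecules at ωB97M-V/def2-TZVP//B3LYP-D3(BJ)/def2-SVP in the gas phase of the nitro member lies 1.6 kcal/mol below that of the methyl member.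

Now we look at each transition state in turn, bond by bond. The group stands on C6, and the bond to ask about is C6-C2, with C7-C8 beside it at the other end of the diene. In the methyl member, C6-C2 at the transition state of the methyl member, 2.22 Å, is shorter than C7-C8, 2.27 Å. In the nitro member, C7-C8 at the transition state of the nitro member, 2.25 Å, and C6-C2, 2.25 Å, are about the same.

Next come bond orders, and the bond orders are of Wiberg's kind, in the IAO basis, at B3LYP-D3(BJ)/def2-SVP. Looking at how far each bond has come, C7-C8 and C6-C2 are about equally far along at the transition state of the nitro member. The two members are about the same in the C7-C8 distance, the C6-C2 distance and the mean share of their change in bond order that the two forming bonds have made, all at the transition state. How evenly do the two new bonds change across the pair? The synchronicity at the transition state of the methyl member, 0.94, is smaller than that at the transition state of the nitro member, 1.00. Where on the path do these saddle points stand? The transition state is early in both members.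

And where does the step end, with the ring closed and C3-C9 a double bond? The reaction energy in electronic energy between the separate, relaxed molecules of the two sides at ωB97M-V/def2-TZVP//B3LYP-D3(BJ)/def2-SVP in the gas phase for the nitro member, -43.8 kcal/mol, is lower than that for the methyl member, -42.3 kcal/mol. We close the board with a second pair of barriers: the barrier in electronic energy above the separated molecules at B3LYP-D3(BJ)/def2-SVP in the gas phase for the nitro member, 11.9 kcal/mol, is lower than that for the methyl member, 14.4 kcal/mol.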